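The question is which bonds change in the step `C[C:6]#[N+:4][S-:1].CCO[CH:9]=[C:7](C)C>>CCO[C@@H:9]1[C:6](C)=[N:4][S:1][C:7]1(C)C` and how high its barrier is.

C6-C9 forms, S1-C7 forms, C6-N4 drops to a double bond and C9-C7 drops to a single bond. Nothing in either reactant breaks outright, so the two molecules add to each other and the change is a cycloaddition. The nitrile sulfide offers a chain of three reacting atoms: C6, which carries a methyl group and is triply bonded to N4, then N4, then S1 at the end of the chain. As drawn, N4 bears a positive formal charge and S1 a negative one. The enol ether offers a double bond joining C9 and C7. C9 carries the ethoxy group and one hydrogen, and C7 carries two methyl groups. The two ends of the chain meet the two ends of the double bond: C6 joins C9, the carbon with the oxygen on it, and S1 joins C7, the carbon with the two methyl groups.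

The product holds a five-membered ring, which runs C9, C6, N4, S1, C7 and back to C9. Both formal charges are gone in the product. N4 and S1 are singly bonded on both sides of the reaction. C9 now has four different substituents, namely the ethoxy group, hydrogen, C6 and C7, and it is a stereocentre, drawn as one configuration. How high the barrier stands is a matter for the calculation.

Energies are electronic, at B3LYP-D3(BJ)/def2-SVP; the barrier is counted from the complex of the two partners; each number in a solvent rests on single points at the gas-phase geometries and is set against the gas phase; 0.5 kcal/mol or less counts as about the same. The calculation finds a barrier of 19.7 kcal/mol in the gas phase. The conductor-like model raises the barrier by 0.8 kcal/mol in acetonitrile and raises it by 0.4 kcal/mol in toluene: the second counts as about the same as in the gas phase. SMD raises the barrier by 1.0 kcal/mol in acetonitrile and raises it by 1.0 kcal/mol in toluene. For toluene SMD leaves the barrier 0.6 kcal/mol above the conductor-like model's, the larger of the two gaps between the models. Charges are IAO charges.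

The labelled atoms are C6, N4 and S1 of the nitrile sulfide and C9 and C7 of the enol ether, and at them C6-C9 forms, S1-C7 forms, C6-N4 drops to a double bond and C9-C7 drops to a single bond. Signs aside, the labelled atoms bear about as much charge at the transition state as at the reactant end of the path. Of every 100 steps computed alike whose labelled atoms bear about as much charge, signs aside, at the transition state, acetonitrile in the conductor-like model lowers the barrier in 48, leaves it about the same in 35 and raises it in 17: this step is one of the 17 with the higher barrier; in SMD acetonitrile raises this step's barrier.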